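`C/[CH:8]=[N+:2](/C)[O-:1].C/[CH:9]=[CH:7]\C1OCCO1`

The ring in which the bonds change holds five atoms at the saddle point, O1, N2, C8, C9 and C7, and they come from the two molecules of `C/[CH:8]=[N+:2](/C)[O-:1].C/[CH:9]=[CH:7]\C1OCCO1>>C[C@@H:8]1[N:2](C)[O:1][C@@H:7](C2OCCO2)[C@H:9]1C`. As drawn, from left to right, this step is a 1,3-dipolar cycloaddition of a nitrone to an alkene. Start with the left side. C8 carries a methyl group and a double bond to N2; N2 carries another methyl group, a positive charge and O1, and O1 carries the negative charge. In the other molecule C9 and C7 are joined by a double bond; C9 carries a methyl group, and C7 carries a five-membered ring with two oxygens in it. Two bonds must form, C8-C9 and O1-C7. C8-N2 drops to a single bond, and C9-C7 drops to a single bond. The saddle point is endo, with the methyl group on the alkene as the reference group.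

The saddle point and the minima on both sides were optimised at B3LYP-D3(BJ)/def2-SVP in the gas phase, and each further level in this account is a single point on those structures. A chemist planning this reaction now has some plain questions. How high is the barrier at the level that found the structures? How far does that number differ from level to level, and what happens to the reaction energy?

From here on, energies are given in electronic energy at B3LYP-D3(BJ)/def2-SVP in the gas phase and a barrier is counted from the separated molecules, unless something else is named. The calculation gives a 7.2 kcal/mol barrier above the separated molecules, in electronic energy at B3LYP-D3(BJ)/def2-SVP in the gas phase. Beyond the saddle point the step ends with a reaction energy that comes to -30.1 kcal/mol between the separate, relaxed molecules of the two sides, in electronic energy at B3LYP-D3(BJ)/def2-SVP in the gas phase.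

Now keep the basis set and leave off the dispersion term. This single point yields an 18.8 kcal/mol barrier above the separated molecules, in electronic energy at B3LYP/def2-SVP//B3LYP-D3(BJ)/def2-SVP in the gas phase. Its figure for the whole step is a reaction energy that comes to -22.3 kcal/mol between the separate, relaxed molecules of the two sides, in electronic energy at B3LYP/def2-SVP//B3LYP-D3(BJ)/def2-SVP in the gas phase. At B3LYP-D3(BJ)/def2-SVP, in electronic energy, the D3(BJ) dispersion term lowers the barrier, counted from the separated molecules, by 11.6 kcal/mol.

Next the basis set changes, still with the dispersion term left off. That calculation comes to a 19.4 kcal/mol barrier above the separated molecules, in electronic energy at B3LYP/6-31G(d)//B3LYP-D3(BJ)/def2-SVP in the gas phase. For the whole step it has a reaction energy that comes to -23.3 kcal/mol between the separate, relaxed molecules of the two sides, in electronic energy at B3LYP/6-31G(d)//B3LYP-D3(BJ)/def2-SVP in the gas phase. In electronic energy in the gas phase, the change from B3LYP-D3(BJ)/def2-SVP to B3LYP/6-31G(d)//B3LYP-D3(BJ)/def2-SVP raises the barrier, counted from the separated molecules, by 12.2 kcal/mol.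

What does a different functional give on that same basis set? The answer is a 9.2 kcal/mol barrier above the separated molecules, in electronic energy at M06-2X/6-31G(d)//B3LYP-D3(BJ)/def2-SVP in the gas phase. The whole step then stands at a reaction energy that comes to -40.2 kcal/mol between the separate, relaxed molecules of the two sides, in electronic energy at M06-2X/6-31G(d)//B3LYP-D3(BJ)/def2-SVP in the gas phase. In electronic energy in the gas phase, the change from B3LYP-D3(BJ)/def2-SVP to M06-2X/6-31G(d)//B3LYP-D3(BJ)/def2-SVP raises the barrier, counted from the separated molecules, by 2.0 kcal/mol.

One more functional remains, this time with a dispersion term and the basis set of the original optimisation. Here the calculation arrives at a 6.6 kcal/mol barrier above the separated molecules, in electronic energy at PBE0-D3(BJ)/def2-SVP//B3LYP-D3(BJ)/def2-SVP in the gas phase. The whole step comes out as a reaction energy that comes to -36.8 kcal/mol between the separate, relaxed molecules of the two sides, in electronic energy at PBE0-D3(BJ)/def2-SVP//B3LYP-D3(BJ)/def2-SVP in the gas phase. In electronic energy in the gas phase, the change from B3LYP-D3(BJ)/def2-SVP to PBE0-D3(BJ)/def2-SVP//B3LYP-D3(BJ)/def2-SVP moves the barrier, counted from the separated molecules, by 0.6 kcal/mol: the two values count as about the same. Outside that comparison, ωB97M-V/def2-TZVP, which benchmarks usually find more accurate, gives this step a barrier of 15.6 kcal/mol and a reaction energy of -33.5 kcal/mol on the same geometries.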